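`[CH:6]#[CH:9].C1CC([S:1][OH:3])C1>>C1CC([S@:1]([CH:9]=[CH2:6])=[O:3])C1`

`[CH:6]#[CH:9].Fc1c(F)c(F)c([S:1][OH:3])c(F)c1F>>Fc1c(F)c(F)c([S@@:1]([CH:9]=[CH2:6])=[O:3])c(F)c1F`

The two reactions drawn here belong to one class: read from left to right, each is a syn addition of a sulfenic acid to an alkyne over five centres, giving the vinyl sulfoxide.

The single change between the two structures is the group on S1: a cyclobutyl group in the cyclobutyl member, a pentafluorophenyl group in the pentafluorophenyl member. The cyclobutyl group is a saturated ring of four carbon atoms, attached through one of them. The pentafluorophenyl group is a benzene ring of six carbon atoms, attached through one of them and carrying a fluorine atom on each of the other five. Each group sits directly on S1, one of the atoms that gain a bond, and no atom of it takes part in a bond change as drawn. Apart from that group the two reactions are drawn alike. One partner is acetylene, whose C6 and C9 each carry one hydrogen and share a triple bond. The other is a sulfenic acid, in which S1 holds the group and a hydroxyl oxygen, O3, with its hydrogen H3. Two bonds form, C6-H3 and C9-S1, and one breaks, O3-H3, so H3 passes from O3 to C6 and S1 attaches to C9. The triple bond between C6 and C9 appears in the products as a double bond, and the sulfur-oxygen bond, single in the acid, is drawn double. Each product is a vinyl sulfoxide: S1 carries O3, the unchanged group, and a vinyl group through C9, with C6 as its terminal methylene end.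

The geometries come from B3LYP-D3(BJ)/def2-SVP for both levels; the two barriers have one kind of zero: the separated molecules; no lower barrier is named where the two lie within 1.0 kcal/mol; all barriers here are electronic energies in the gas phase. At B3LYP-D3(BJ)/def2-SVP one finds a barrier of 7.5 kcal/mol for the cyclobutyl member and of 11.4 kcal/mol for the pentafluorophenyl member; the cyclobutyl member's is the lower by 3.9 kcal/mol. The barriers at B3LYP-D3(BJ)/def2-TZVP are 9.1 kcal/mol for the cyclobutyl member and 12.8 kcal/mol for the pentafluorophenyl member: the two lie 3.7 kcal/mol apart, and the cyclobutyl member has the lower barrier. The cyclobutyl member's barrier moves by +1.6 kcal/mol from B3LYP-D3(BJ)/def2-SVP to B3LYP-D3(BJ)/def2-TZVP, the pentafluorophenyl member's by +1.4 kcal/mol; the pentafluorophenyl member's barrier less the cyclobutyl member's makes a gap of +3.9 kcal/mol before the change and of +3.7 kcal/mol after, a move of 0.2 kcal/mol. For the 212 pairs counted in this class, which 169 reactions make up, the median size of a barrier's move is 1.8 kcal/mol, that of a gap's move 0.3 kcal/mol; 0.6 kcal/mol or less holds for eight of ten gaps; the order that is called at B3LYP-D3(BJ)/def2-SVP, in 99 pairs, stands at B3LYP-D3(BJ)/def2-TZVP in 86, is turned round in none and is too close to call in 13; the count holds this pair too. Where a further pair of the class comes in, carry the gap over from B3LYP-D3(BJ)/def2-SVP to B3LYP-D3(BJ)/def2-TZVP unchanged and allow 0.6 kcal/mol, which covers eight cases of ten; the barriers themselves move at least twice as far: 1.8 kcal/mol in the median against 0.3 kcal/mol; what is counted is how the change of level carries through a pair, not the error of either level. Worked on this pair: a move of 0.2 kcal/mol, within the 0.6 kcal/mol that eight of ten keep; the order of the two holds, with the cyclobutyl member the lower at B3LYP-D3(BJ)/def2-SVP as at B3LYP-D3(BJ)/def2-TZVP.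

How often such an estimate holds was counted on some computed cases of the class; for further cases it may hold less often.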